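Read from left to right, `O=[C:5]=[CH2:3].CC[C:9]#[C:4]N(C)C(C)=O>>CC[C:9]1=[C:4](N(C)C(C)=O)[C:5](=O)[CH2:3]1` places an ethyl group on C9 and an amide nitrogen on C4, while C3 carries two hydrogens and C5 an oxygen. As drawn, from left to right, this step is a [2+2] cycloaddition of a ketene with an alkyne to a cyclobutenone.

The ketene partner, `[CH2:3]=[C:5]=O`, is the unsubstituted parent. It is a chain of two carbons and an oxygen: C3 is a methylene end, and C5, the central atom, is doubly bonded to both C3 and the oxygen and bears no hydrogen. The alkyne partner, `CC[C:9]#[C:4]N(C)C(C)=O`, is internal, with C4-C9 as its triple bond. One end of that bond, C9, bears the ethyl group through a methylene carbon. The other end, C4, is bonded directly to a nitrogen, and that nitrogen carries a methyl group and an acetyl group, so it is an amide nitrogen standing on the triple bond.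

Two bonds form, each joining a carbon of the ketene to a carbon of the alkyne. C3-C9 forms between the methylene end and the ethyl-bearing carbon, and C5-C4 forms between the central ketene carbon and the nitrogen-bearing carbon. C3-C5 drops to a single bond. C4-C9, triple in the alkyne, is drawn as a double bond in the product. The carbon-oxygen double bond at C5 is drawn alike on both sides of the arrow, no hydrogen changes its carbon, and the ethyl, methyl and acetyl groups stay as they are. What is new in `CC[C:9]1=[C:4](N(C)C(C)=O)[C:5](=O)[CH2:3]1` is a four-membered carbocycle, with a ring ketone at C5 and the amide nitrogen on a ring alkene carbon.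

The geometries come from B3LYP-D3(BJ)/def2-SVP; the barriers, electronic energies in the gas phase, count from the separated molecules. +2.9 kcal/mol: by so much this step's barrier moves from B3LYP-D3(BJ)/def2-SVP, 19.9 kcal/mol, to B3LYP-D3(BJ)/def2-TZVP, 22.8 kcal/mol. In its class, 70 steps computed alike, the same change comes to +2.9 kcal/mol in the median and to between +2.0 kcal/mol and +3.8 kcal/mol in eight of ten: this step lies inside that span. For a next step of this class computed alike: add the class's median to the barrier at B3LYP-D3(BJ)/def2-SVP and allow for 0.9 kcal/mol: in eight of ten or more of these steps the sum lay that near the barrier at B3LYP-D3(BJ)/def2-TZVP. For this step the sum is 22.8 kcal/mol and the barrier at B3LYP-D3(BJ)/def2-TZVP 22.8 kcal/mol: 0.0 kcal/mol apart, within the allowance; taken as it is, the barrier at B3LYP-D3(BJ)/def2-SVP misses that at B3LYP-D3(BJ)/def2-TZVP by 2.9 kcal/mol; this step is itself among the 70 steps counted.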